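Which bonds are made and broken in `O=[N+]([O-])c1cccc([S@@:6](=O)[O:1][CH2:4][C:7]#[CH:3])c1>>O=[N+]([O-])c1cccc([S@:6](=O)([CH:3]=[C:7]=[CH2:4])=[O:1])c1`, and where does this step stand in its class?

The bond C3-S6 has to be made and the bond C4-O1 has to be broken. The step drawn here, read from left to right, is a [2,3] rearrangement of a propargyl sulfinate to an allenyl sulfone.

The reactant, `[CH:3]#[C:7][CH2:4][O:1][S@:6](=O)c1cccc([N+](=O)[O-])c1`, is an ester of a sulfinic acid. Its S6 bears an unlabelled oxygen atom by a double bond, O1 by a single bond, and an aryl ring with a nitro group meta to sulfur. O1 carries the propargyl group: the methylene carbon C4 is attached to C7, and C7 is joined by a triple bond to C3, which bears one hydrogen. S6 is a stereocentre here, drawn with a defined configuration.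

The product, `[CH2:4]=[C:7]=[CH:3][S:6](=O)(=[O:1])c1cccc([N+](=O)[O-])c1`, is a sulfone. Its S6 has four neighbours: the aryl ring, the unlabelled oxygen atom, O1 and C3. The plain structure shows two doubly bound oxygen atoms at S6 and no configuration there. O1-S6 rises to a double bond, and O1 has S6 as its one partner. C7-C4 rises to a double bond. C3-C7, triple in the reactant, is double in the product. The allene chain runs from C3, which bears S6 and a hydrogen, through C7 to the methylene end C4. At the transition state the reacting atoms S6, O1, C4, C7 and C3 form a ring of five atoms.

Electronic energies in the gas phase are used throughout; a reaction energy is the difference between the reactant and the product, each at its lowest located minimum; only the level of the energy changes: the geometries are those of B3LYP-D3(BJ)/def2-SVP. From M06-2X/def2-TZVP to ωB97M-V/def2-TZVP this step's reaction energy goes from -11.1 kcal/mol to -13.8 kcal/mol, a shift of -2.7 kcal/mol. For this class (78 counted steps), the shift has its median at -3.1 kcal/mol; -3.6 kcal/mol to -2.5 kcal/mol holds eight of ten; among those counted, this step lies inside that span. With a further step of this class in hand, the estimate of the reaction energy at ωB97M-V/def2-TZVP is the value at M06-2X/def2-TZVP less 3.1 kcal/mol, usually to within 0.6 kcal/mol, that span's farthest reach from its median; the margin tells how well the one level can stand in for the other in this class, not how accurate either is. For this step the rule yields -11.1 kcal/mol less 3.1 kcal/mol, that is -14.2 kcal/mol, where ωB97M-V/def2-TZVP gives -13.8 kcal/mol, a gap of 0.4 kcal/mol, inside the margin.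

How often such an estimate holds was counted on some computed cases of the class; for further cases it may hold less often.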